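`COC(=O)[C@H]1[C@H](/C=C/c2cc[c:3]([I:2])cc2)C1(C)C.[Cu:4]<-1([N:1]2C(CCC2)=O)<-[n]2c(-c3cc(cc[n]13)C(C)(C)C)cc(cc2)C(C)(C)C`

The organic partner is an aryl iodide, with I2 bound to C3 of a benzene ring. At the opposite ring position an alkene leads to a cyclopropane that carries a methyl ester and a pair of methyl groups. The whole step reads: `COC(=O)[C@H]1[C@H](/C=C/c2cc[c:3]([I:2])cc2)C1(C)C.[Cu:4]<-1([N:1]2C(CCC2)=O)<-[n]2c(-c3cc(cc[n]13)C(C)(C)C)cc(cc2)C(C)(C)C>>[Cu:4]<-1([I:2])([N:1]2C(=O)CCC2)(<-[n]2ccc(C(C)(C)C)cc2-c2[n]1ccc(c2)C(C)(C)C)[c:3]1ccc(cc1)/C=C/[C@@H]1C([C@H]1C(OC)=O)(C)C`. The energies and coordinates come from OrbMol v2 (a neural network potential). I read the metal now. The ligands of Cu4 at the start include di-tert-butylbipyridine and a deprotonated pyrrolidinone. N1 sits in a five-membered ring beside a carbonyl carbon, and both pyridine nitrogens lend electrons to Cu4. At the start the two molecules lie together as one complex. At the start the aryl halide lies beside the complex and is not bound to Cu4, so the barrier holds its whole approach. I check the drawing again. As drawn, Cu4-C3 and Cu4-I2 form, and C3-I2 breaks. The step is the cleavage of an aryl-halogen bond at a neutral copper complex, an oxidative addition. The complex was taken as a singlet throughout. At the end Cu4 holds carbon, iodine, N1 and both pyridine nitrogens. The alkene and the cyclopropane stay as they were.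

The forecaster was given the structures, the type of step, the method and a remark on the start, and no number. The forecaster read Cu4 as an electron-rich copper centre, with the anionic amidate nitrogen N1 pushing density onto the metal and the tert-butyl groups of the bipyridine adding to it. That made the complex a fair nucleophile for a carbon-iodine bond, yet copper was judged reluctant to reach its trivalent state, its d shell being low-lying and contracted, and a substantial barrier, above those of palladium or nickel, was foreseen. The alkenyl group opposite C3 was taken to offer mild conjugation and little activation, and the remote cyclopropane ester was thought to matter only through dispersion contact. The start was pictured as a loosely stacked pair whose dispersion stabilisation would be lost on the way to a tightly organised saddle, which added to the climb. The product was seen as a crowded copper species with a weak, long bond to iodine, only partly helped by the amidate, and the step was judged clearly uphill, though less so than the saddle. The forecaster reasoned that an uphill step pointed to a late saddle, with the new bond from Cu4 to C3 already near its final length and C3-I2 well stretched as iodine slid toward Cu4 in a concerted triangle.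

Now I walk the path. How far has the bond to iodine gone? At the saddle point C3-I2 stands at 2.46 Å; it is 2.09 Å in the first minimum and 3.05 Å in the second minimum. Where does the metal stand against carbon? Cu4-C3 is 2.03 Å at the saddle point and 1.90 Å in the second minimum. And iodine on the metal? Cu4-I2 is 2.52 Å in the transition state and 2.49 Å in the second minimum. I follow the angles too. The angle C3-Cu4-I2 runs from 64° in the transition structure to 87° in the second minimum. The angle N1-Cu4-C3 passes from 90° at the transition state to 84° in the second minimum. Then the amidate nitrogen. At the saddle point Cu4-N1 is 1.97 Å, in the second minimum 1.89 Å. I set the forecast beside these lengths. The forecast of 2.00 Å for Cu4-C3 in the transition state proved 0.03 Å too short. For C3-I2 in the transition structure the guess was 2.40 Å, 0.06 Å too short. Energies come next. OrbMol v2 aims to copy ωB97M-V/def2-TZVPD, and a small network trained at this level on similar steps corrected its electronic energies. The electronic energies hold no zero-point energy. Numbers mean gas-phase electronic energy, measured from the starting form. The path climbs to a saddle point 21.5 kcal/mol above the start. Only one starting arrangement and conformer of the partners was followed. Counted from the start, the final form is 16.8 kcal/mol higher. That leaves 4.7 kcal/mol for the reverse step. Now the last tally. For the barrier the forecast stood at 30.0 kcal/mol, 8.5 kcal/mol too high. The guess of 14.0 kcal/mol for the end minus the start ended up 2.8 kcal/mol too low. Copper holds one nitrogen of the chelating ligand only loosely at the end of this step.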